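Look at the two molecules as drawn: `CC[C:5](C)=[N+:2]=[N-:7]` and `FC(F)C[C:6]#[CH:1]`. C5 carries an ethyl group and a methyl group and is double-bonded to N2, which holds the positive charge, while N7 at the end holds the negative one. C6 is one end of the triple bond and carries a methylene group that leads on to a carbon with two fluorines. C1, the other end, carries a hydrogen. The product is `CC[C@@:5]1(C)[N:2]=[N:7][CH:1]=[C:6]1CC(F)F`, a ring of five atoms. Two bonds form, C5-C6 and N7-C1, while C5-N2 drops to a single bond and C6-C1 drops to a double bond. As drawn, from left to right, this step is a 1,3-dipolar cycloaddition of a diazo compound to an alkyne.

How high is the barrier of this step? Which number deserves that name, and from where do you count it? Let us fix a convention: energies are given in electronic energy at ωB97M-V/def2-TZVP//B3LYP-D3(BJ)/def2-SVP in the gas phase and a barrier is counted from the separated molecules, unless something else is named.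

What does the saddle point cost? The calculation finds a barrier that comes to 12.5 kcal/mol in electronic energy above the separated molecules at ωB97M-V/def2-TZVP//B3LYP-D3(BJ)/def2-SVP in the gas phase. Now walk through the kinds of energy. Take zero-point energy next: the step has a barrier that comes to 13.5 kcal/mol in electronic energy with zero-point energy above the separated molecules at ωB97M-V/def2-TZVP//B3LYP-D3(BJ)/def2-SVP in the gas phase. Enthalpy is the following stop, with a barrier that comes to 13.0 kcal/mol in enthalpy above the separated molecules at ωB97M-V/def2-TZVP//B3LYP-D3(BJ)/def2-SVP in the gas phase. And free energy? There you meet a barrier that comes to 26.1 kcal/mol in free energy (harmonic, 1 atm) above the separated molecules at ωB97M-V/def2-TZVP//B3LYP-D3(BJ)/def2-SVP in the gas phase. Treat the low modes differently and you have a barrier that comes to 26.9 kcal/mol in free energy (low modes after Grimme, 1 atm) above the separated molecules at ωB97M-V/def2-TZVP//B3LYP-D3(BJ)/def2-SVP in the gas phase.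

One more choice remains. A standard state is the reference concentration at which every dissolved species is counted when its free energy is quoted. Choose the molar state and the step shows a barrier that comes to 24.2 kcal/mol in free energy (harmonic, 1 M) above the separated molecules at ωB97M-V/def2-TZVP//B3LYP-D3(BJ)/def2-SVP in the gas phase. With the Grimme treatment, that state gives a barrier that comes to 25.0 kcal/mol in free energy (low modes after Grimme, 1 M) above the separated molecules at ωB97M-V/def2-TZVP//B3LYP-D3(BJ)/def2-SVP in the gas phase.

Now, where does the count begin? Two partners can be taken as apart, or as the complex they form. How far apart do those two zeros lie? Counted from the complex of the two partners the barrier in electronic energy at B3LYP-D3(BJ)/def2-SVP in the gas phase is 4.6 kcal/mol higher than counted from the separated molecules. Keep basis-set superposition in mind: with a double-zeta basis, partners that sit close use each other's basis functions, so the complex and the saddle point both come out a few kcal/mol too low relative to the separated molecules. Now return to the convention we began with and put the zero at the complex. Counted that way, the step has a barrier that comes to 15.6 kcal/mol in electronic energy above the complex of the two partners at ωB97M-V/def2-TZVP//B3LYP-D3(BJ)/def2-SVP in the gas phase. In free energy, you find a barrier that comes to 19.8 kcal/mol in free energy (harmonic, 1 M) above the complex of the two partners at ωB97M-V/def2-TZVP//B3LYP-D3(BJ)/def2-SVP in the gas phase.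

And where does the step lead? The path shows a reaction energy that comes to -52.3 kcal/mol in electronic energy between the minima at the two ends of the path at B3LYP-D3(BJ)/def2-SVP in the gas phase. The step carries a reaction energy that comes to -56.5 kcal/mol in electronic energy between the minima at the two ends of the path at ωB97M-V/def2-TZVP//B3LYP-D3(BJ)/def2-SVP in the gas phase.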